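The bonds to be broken in `O=[c:8]1[o:9][c:4](-c2ccccc2F)[n:6][s:1]1>>O=[C:8]=[O:9].Fc1ccccc1[C:4]#[N+:6][S-:1]` are C4-O9 and S1-C8, and no bond forms between atoms that are apart in the reactant. The step drawn here, read from left to right, is a loss of carbon dioxide from a 1,3,4-oxathiazol-2-one to a nitrile sulfide. The reactant `O=[c:8]1[o:9][c:4](-c2ccccc2F)[n:6][s:1]1` is a five-membered ring, and its members in sequence are S1, C8, O9, C4 and N6. C8 and C4 are the two ring carbons, separated in one direction by O9 alone and in the other by S1 and N6. C8 is a carbonyl carbon: it bears an exocyclic oxygen through a double bond and has S1 and O9 as its ring neighbours. C4 lies between O9 and N6, and its one substituent is a benzene ring with fluorine on the carbon next to the point of attachment. N6 and S1 are bonded to each other, each carries no substituent, and that nitrogen-sulfur bond stays intact in the step. The two breaks cut the ring into two fragments. One fragment is `O=[C:8]=[O:9]`, made of C8, O9 and the former carbonyl oxygen, in which C8 has a double bond to each oxygen, C8-O9 among them. The other is `Fc1ccccc1[C:4]#[N+:6][S-:1]`, an open chain of C4, N6 and S1 with the fluorophenyl group still on C4. Its C4-N6 bond is drawn as a triple bond, N6 carries a formal positive charge, and S1, now bonded to N6 alone, carries a formal negative charge. The geometries come from B3LYP-D3(BJ)/def2-SVP; the barriers, electronic energies in the gas phase, count from the reactant at its lowest located minimum. From B3LYP-D3(BJ)/def2-SVP to B3LYP-D3(BJ)/def2-TZVP this step's barrier goes from 32.2 kcal/mol to 31.7 kcal/mol: by -0.5 kcal/mol. Of its class 170 steps are computed alike: for them that move has a median of -0.6 kcal/mol, and eight of ten lie between -1.0 kcal/mol and -0.3 kcal/mol: this step lies inside that span. For a next step of this class computed alike: add the class's median to the barrier at B3LYP-D3(BJ)/def2-SVP and allow for 0.4 kcal/mol: in eight of ten or more of these steps the sum lay that near the barrier at B3LYP-D3(BJ)/def2-TZVP. On this step itself 32.2 kcal/mol with the median added gives 31.6 kcal/mol, 0.1 kcal/mol from the 31.7 kcal/mol at B3LYP-D3(BJ)/def2-TZVP: within that allowance; without the median added the miss is 0.5 kcal/mol; this step is one of the 170 steps counted. With the geometries unchanged, a better level, ωB97M-V/def2-TZVP, gives this step a barrier of 39.8 kcal/mol.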